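Start with what is drawn. The reactant `OCC#C[C@@H]1[NH:3][CH2:8]1` is an aziridine: a ring of three atoms made of the nitrogen N3, the methylene carbon C8 and a stereogenic carbon. That third ring carbon carries an alkyne, and the far end of the alkyne carries a hydroxymethyl group. N3 bears one hydrogen of its own, and C8 bears H8. In the product `OCC#C[C@@H]1[NH2+:3][CH-:8]1` the carbon skeleton is unchanged. N3 now holds two hydrogens and a formal positive charge, and C8 is left with one hydrogen and a formal negative charge. Two bonds are involved: C8-H8 breaks and N3-H8 forms. C8 and N3 are direct neighbours in the ring, so H8 hops across one ring bond, and the three reacting atoms themselves make a ring of three at the transition state.

What would one expect from these drawings alone? The forecaster reasoned that the alkyne sits too many bonds away from C8 to help the new negative charge. It thought that a product with separated charges and nothing around it to ease them should lie high above the reactant. The forecaster concluded that the transition state should therefore look like the product and come late. It expected the carbon-hydrogen bond to give way ahead of the growth of the nitrogen-hydrogen bond. Only one hydrogen moves, so the forecaster expected a single smooth motion with no resting place on the way. The forecaster argued that the cramped bridging position of the hydrogen and the charge separation should push the barrier above that of ordinary proton transfers.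

Now the path itself, from the reactant end. Two conventions come in here: barriers are counted from the minimum at the reactant end of the path; unless something else is named they are given in electronic energy, in the gas phase, at B3LYP-D3(BJ)/def2-SVP, and bond orders are Wiberg bond orders in the IAO basis. The thing to watch is where H8 stands between its two partners. According to the calculation, at 23% of the stretch of the path in which the bonds change the electronic energy at B3LYP-D3(BJ)/def2-SVP in the gas phase is 68.6 kcal/mol above the minimum at the reactant end of the path, with N3-H8 at 1.47 Å (bond order 0.18), C8-H8 at 1.18 Å (0.76).

Where does the top of the path lie? The calculation gives a 78.5 kcal/mol barrier in electronic energy above the minimum at the reactant end of the path at B3LYP-D3(BJ)/def2-SVP in the gas phase. A second treatment on the same geometries gives a 76.4 kcal/mol barrier in electronic energy above the minimum at the reactant end of the path at ωB97M-V/def2-TZVP//B3LYP-D3(BJ)/def2-SVP in the gas phase. On the height, the blind forecast of 63.0 kcal/mol for the barrier in electronic energy above the minimum at the reactant end of the path at B3LYP-D3(BJ)/def2-SVP in the gas phase came out 15.5 kcal/mol too low. On the place of the top, the blind forecast that the transition state would be late holds: judged by how far the bond changes have come, the transition state is late.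

Do the two bonds to H8 change one by one? On the sequence, the forecast that C8-H8 would change before N3-H8 along the path stays open: the calculation does not settle it. On the shape of the path, the forecast that the path would run in one stage holds: along the path the bonds change in one stage.

What remains is the product end, where the question is what C8 still holds of H8 and what the energy is there. The calculation finds that at 93% of the stretch of the path in which the bonds change the electronic energy at B3LYP-D3(BJ)/def2-SVP in the gas phase is 73.9 kcal/mol above the minimum at the reactant end of the path, with N3-H8 at 1.06 Å (bond order 0.81), C8-H8 at 1.72 Å (0.10).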